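Both reactions start from a three-membered ring of one carbon and two nitrogen atoms, with an ethoxy group on the carbon. Drawn for the methoxymethyl member, the step is `CC[O:6][C@@:2]1(CCOC)[N:9]=[N:8]1>>CC[O:6][C:2]CCOC.[N:9]#[N:8]`. C2-N9 and C2-N8 break, N9-N8 is drawn double in the ring and triple in the departing dinitrogen, and C2 remains bound to O6 and to its chain. The same atoms do the same work in the cyclopropyl member, and the chain on C2 begins with a methylene group in both. What differs is what that methylene carries: a methoxymethyl group in `CCOC1(CCOC)N=N1` and a cyclopropyl group in `CCOC1(CC2CC2)N=N1`. That group stands on no atom that loses a bond, but on a neighbour of such an atom. Does a change at that distance reach the barrier at all? Does it reach the two carbon-nitrogen bonds, and does it reach them alike?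

Throughout this discussion, energies are given in electronic energy at ωB97M-V/def2-TZVP//B3LYP-D3(BJ)/def2-SVP in the gas phase and a barrier is counted from the reactant at its lowest located minimum, unless something else is named. For the barrier itself, going from the methoxymethyl member to the cyclopropyl member lowers the barrier in electronic energy above the reactant at its lowest located minimum at ωB97M-V/def2-TZVP//B3LYP-D3(BJ)/def2-SVP in the gas phase by 2.0 kcal/mol, from 31.8 kcal/mol to 29.8 kcal/mol. A second reading of the pair comes from the method behind the geometries: the barrier in electronic energy above the reactant at its lowest located minimum at B3LYP-D3(BJ)/def2-SVP in the gas phase for the methoxymethyl member, 28.7 kcal/mol, and that for the cyclopropyl member, 28.1 kcal/mol, are about the same.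

Each of C2-N9 and C2-N8 is drawn as a single bond from C2 to a ring nitrogen. How does C2-N9 compare across the pair? C2-N9 at the transition state of the methoxymethyl member, 2.05 Å, is longer than that bond at the transition state of the cyclopropyl member, 1.71 Å. And C2-N8 across the pair? C2-N8 at the transition state of the cyclopropyl member, 2.01 Å, is longer than that bond at the transition state of the methoxymethyl member, 1.74 Å. Within each saddle point, the two distances can then be read side by side. C2-N8 at the transition state of the methoxymethyl member, 1.74 Å, is shorter than C2-N9, 2.05 Å, and C2-N9 at the transition state of the cyclopropyl member, 1.71 Å, is shorter than C2-N8, 2.01 Å.

The bond orders are of Wiberg's kind, in the IAO basis, at B3LYP-D3(BJ)/def2-SVP. How far have the two breaking bonds come on that measure, and how evenly? The two members are about the same in the mean share of their change in bond order that the two breaking bonds have made and the synchronicity, all at the transition state. As for the place of the saddle point along the path, the transition state is early in both members.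

Where does each step end, once dinitrogen has left and the two fragments have relaxed apart? The methoxymethyl member comes to a reaction energy of -0.5 kcal/mol in electronic energy between the separate, relaxed molecules of the two sides at ωB97M-V/def2-TZVP//B3LYP-D3(BJ)/def2-SVP in the gas phase for the methoxymethyl member. The cyclopropyl member comes to a reaction energy of -1.5 kcal/mol in electronic energy between the separate, relaxed molecules of the two sides at ωB97M-V/def2-TZVP//B3LYP-D3(BJ)/def2-SVP in the gas phase for the cyclopropyl member.

Does the C2-N9 distance at the transition state go along with the barrier in this pair? In this pair the lower barrier in electronic energy above the reactant at its lowest located minimum at ωB97M-V/def2-TZVP//B3LYP-D3(BJ)/def2-SVP in the gas phase goes with the shorter C2-N9 distance at the transition state.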